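How close can somebody come to this reaction from the drawn structures alone?

Start with what the forecaster could see: the two structures, the bonds that change, the level, the medium and what was asked. It could see no number of the calculation. Let us walk the same road, beginning with the drawing: `CS(=O)(=O)[N:2]=[N+:5]=[N-:4].CCC[C:6]#[C:1]C>>CCC[c:6]1[n:4][n:5][n:2](S(C)(=O)=O)[c:1]1C`. As drawn, from left to right, this step is a 1,3-dipolar cycloaddition of an azide to an alkyne. Partner A is `CS(=O)(=O)[N:2]=[N+:5]=[N-:4]`, which bears N2, N4 and N5, and partner B is `C[C:1]#[C:6]CCC`, which bears C1 and C6. Read the drawing slowly. N2 bears the sulfonyl group, and N5 stands between N2 and N4. C1 bears a methyl group and C6 a propyl group. Two bonds form, N2-C1 and N4-C6, and the atoms C1, C6, N4, N5 and N2 close a ring of five.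

That was the whole of the forecaster's material, and three questions lay ahead of it. On the barrier the forecaster reasoned that the sulfonyl group would make this azide more reactive toward a plain alkyne than an alkyl azide. It expected an internal alkyne with only alkyl groups to react sluggishly all the same. From these two points the forecaster inferred a figure for the barrier.

On the geometry the forecaster expected the two forming bonds to be unequal. It mistook N4 for the more nucleophilic end, which in an azide is the substituted nitrogen, here N2. It reasoned that the sulfonyl group would pull density away from N2. The forecaster expected N4-C6 to be the shorter bond and N2-C1 the longer one.

On the look of the transition state the forecaster pictured both forming bonds in a typical range of lengths, and it concluded that the transition state would be central.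

Now we can set the calculation beside all this, one item at a time. Before any energy, one convention: unless the sentence names something else, read every energy as electronic energy at ωB97M-V/def2-TZVP on geometries from B3LYP-D3(BJ)/def2-SVP in the gas phase and every barrier as measured from the complex of the two partners. On the way to the ring the two partners have to pass a 24.8 kcal/mol barrier in electronic energy above the complex of the two partners at ωB97M-V/def2-TZVP//B3LYP-D3(BJ)/def2-SVP in the gas phase. The blind forecast of 24.0 kcal/mol for the barrier in electronic energy above the complex of the two partners at ωB97M-V/def2-TZVP//B3LYP-D3(BJ)/def2-SVP in the gas phase came out 0.8 kcal/mol too low, which counts as a hit. Beyond that saddle point lies the ring, with a reaction energy of -59.6 kcal/mol in electronic energy between the minima at the two ends of the path at ωB97M-V/def2-TZVP//B3LYP-D3(BJ)/def2-SVP in the gas phase.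

Next comes the geometry of the saddle point. The optimised structure has N2-C1 measuring 2.31 Å at the transition state. The forecast of 2.32 Å for N2-C1 came out 0.01 Å too long, which counts as a hit. The other forming bond appears in the same structure, with N4-C6 measuring 2.11 Å. The forecast of 2.14 Å for N4-C6 came out 0.03 Å too long, which counts as a hit. The ring itself has N2-C1 measuring 1.37 Å at the product end of the path and N4-C6 measuring 1.37 Å.

One question remains, the look of the transition state, and for that we need a scale. The charges are IAO charges and the bond orders are of Wiberg's kind, in the IAO basis, at B3LYP-D3(BJ)/def2-SVP. The forming bonds show a bond order of 0.21 for N2-C1 at the transition state and a bond order of 0.32 for N4-C6. The bonds already present in the partners show a bond order of 1.38 for N2-N5, a bond order of 2.13 for N5-N4 and a bond order of 2.45 for C1-C6. On charge, partner A has taken up 0.14 e of charge at the transition state, and partner B has given up 0.14 e of charge at the transition state. Along the path the bonds change in one stage. How far have the forming bonds come? N2-C1 has made 17% of its change in bond order at the transition state, and N4-C6 has made 25% of its change in bond order. On average the two forming bonds stand at 21% of their change in bond order. The blind forecast that the transition state would be central does not hold: this is an early transition state.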